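Student: What happens to the atoms in this step, and how much does its barrier depend on the kind of calculation, so that I know what to allow for on a next step of its class?

Tutor: Start with the groups on and next to the reacting atoms in the step as drawn, `[H]/[N:2]=[C:5](\C)[CH:8]1C[C:6]1=C>>C=[C:6]1C[CH:8]=[C:5](C)[NH:2]1`. A class means here the same pattern of bonds that form, break or change their order, between the same elements; its members are steps of two public data sets, computed anew.

In the reactant, N2 bears one hydrogen and is double-bonded to C5. C5 bears a methyl group and is joined by a single bond to C8. C8 bears one hydrogen and belongs to a three-membered ring of carbon atoms. The other two members of that ring are C6 and an unlabelled methylene carbon, which is bonded to both C6 and C8. C6 carries an exocyclic methylene group through a double bond. The reactant is thus a methylenecyclopropane with an imine group on the ring carbon C8, and neither side of the reaction carries a formal charge.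

Now read the changes off the labels. C6-N2 forms, a new bond from the nitrogen to the ring carbon that holds the exocyclic methylene group. C8-C6 breaks, and this opens the three-membered ring. C8-C5 rises to a double bond, and C5-N2 drops to a single bond. At the saddle point the reacting atoms N2, C5, C8 and C6 form a ring of four atoms.

New in the product is a five-membered ring with one nitrogen in it: N2 stands between C5 and C6 and keeps its hydrogen, C5 keeps its methyl group, C8 keeps its hydrogen, and C6 keeps its exocyclic methylene group.

Geometries from B3LYP-D3(BJ)/def2-SVP; on them electronic energies in the gas phase, barriers from the minimum at the reactant end of the path. From B3LYP/def2-SVP to B3LYP-D3(BJ)/def2-SVP this step's barrier goes from 53.8 kcal/mol to 53.4 kcal/mol: by -0.4 kcal/mol. Of its class 282 steps are computed alike: for them that move has a median of -0.1 kcal/mol, and eight of ten lie between -0.8 kcal/mol and +0.5 kcal/mol: this step lies inside that span. Between B3LYP/def2-SVP and B3LYP-D3(BJ)/def2-SVP the class's median move is small, -0.1 kcal/mol: on a next step of this class computed alike it is the allowance that counts: 0.7 kcal/mol around the barrier at B3LYP/def2-SVP with the median added, as in eight of ten or more of these steps. On this step itself 53.8 kcal/mol with the median added gives 53.7 kcal/mol, 0.3 kcal/mol from the 53.4 kcal/mol at B3LYP-D3(BJ)/def2-SVP: within that allowance; taken as it is, the barrier at B3LYP/def2-SVP misses that at B3LYP-D3(BJ)/def2-SVP by 0.4 kcal/mol; this step is itself among the 282 steps counted.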